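`Clc1c[c:3]([N:8]=[N+:7]=[N-:1])[n:6]cn1>>Clc1c[c:3]2[n:8][n:7][n:1][n:6]2cn1`

`c1c[c:3]([N:8]=[N+:7]=[N-:1])[n:6]cn1>>c1c[c:3]2[n:8][n:7][n:1][n:6]2cn1`

Read from left to right, both reactions drawn here are of one class: each is an azide-tetrazole ring closure.

Same in both the chloro member and the hydrogen member: a pyrimidine ring with an azide chain on ring carbon C3. C3 is bonded to the ring nitrogen N6, and the chain runs from C3 through N8 and N7 to N1, with a formal plus charge on N7 and a formal minus charge on the end atom N1. The drawn change is the same too: N1 bonds to N6, so N6-N1 forms, and no bond breaks as drawn. C3-N8 and N7-N1 stay in place as bonds of the new ring.

The one group that changes sits on the ring carbon between the second ring nitrogen, the one that is not N6, and an unsubstituted ring carbon. The chloro member has a chlorine atom there and the hydrogen member a hydrogen atom. That carbon is bonded to neither C3 nor N6: it stands two ring bonds from C3 and three from N6, and none of its bonds changes as drawn.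

Each product has two fused rings and no formal charges: a five-membered tetrazole ring of four nitrogens and one carbon, sharing an edge with the six-membered ring. The chlorine or hydrogen stays on the six-membered ring.

A barrier means, for both members, the height above the reactant at its lowest located minimum; the numbers compared are barriers at B3LYP-D3(BJ)/def2-SVP in the gas phase; one set of geometries, from B3LYP-D3(BJ)/def2-SVP, serves both kinds of energy, and the harmonic frequencies come from there too; a gap is called only where it is larger than 1.0 kcal/mol; a free energy here means 298.15 K and an ideal gas at 1 atm for every molecule.

In electronic energy the barrier is 22.3 kcal/mol for the chloro member and 21.0 kcal/mol for the hydrogen member: the hydrogen member has the lower barrier, by 1.3 kcal/mol.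

In free energy, the chloro member has a barrier of 22.6 kcal/mol and the hydrogen member one of 21.2 kcal/mol; the gap is 1.4 kcal/mol, and the lower barrier is the hydrogen member's.

The barriers move by +0.3 kcal/mol for the chloro member and by +0.2 kcal/mol for the hydrogen member between electronic energy and free energy; the gap between the two, counted as the hydrogen member's barrier less the chloro member's, changes from -1.3 kcal/mol to -1.4 kcal/mol, by 0.1 kcal/mol.

Among 442 counted pairs that 386 reactions of the class form, 0.3 kcal/mol is the median size of a barrier's move and 0.1 kcal/mol that of a gap's; eight of ten gaps move by 0.3 kcal/mol or less; counted over the 85 pairs whose gap is called in electronic energy: the same order in free energy in 82, the other order in none, too close to call in 3; this pair is one of those counted.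

Should a further pair of this class come up, the gap in free energy is usually found within 0.3 kcal/mol of the gap in electronic energy; against a gap's 0.1 kcal/mol, a barrier's own median move is 0.3 kcal/mol: twice as much or more; what is counted is what the change of the kind of energy does to a pair's gap, not the error of the harmonic treatment.

This pair's gap moves by 0.1 kcal/mol, within the allowance of 0.3 kcal/mol; the order of the two holds, with the hydrogen member the lower in electronic energy as in free energy.

How often such an estimate holds was counted on some computed cases of the class; for further cases it may hold less often.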